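`Cl[C:4]1=[CH:7]CC[CH:2]=[CH:1]1.O=[N+]([O-])[C:3]#[C:8]C(F)(F)F`

Notes to self, on what "the barrier" of one saddle point means. Chlorine sits on C4, right next to the reacting end C7. The other reacting end, C2, has C1 beside it, and C1 carries only hydrogen. On the partner, the nitro group sits on C3 and the trifluoromethyl group on C8.

The step as drawn: `Cl[C:4]1=[CH:7]CC[CH:2]=[CH:1]1.O=[N+]([O-])[C:3]#[C:8]C(F)(F)F>>O=[N+]([O-])[C:3]1=[C:8](C(F)(F)F)[C@H:2]2CC[C@@H:7]1[C:4](Cl)=[CH:1]2`. As drawn, from left to right, this step is a Diels-Alder reaction with an alkyne as the dienophile. C7-C3 and C2-C8 are the two new bonds. C4-C1 rises to a double bond, while C7-C4 and C1-C2 drop to single bonds and C3-C8 drops from a triple to a double bond. The reacting atoms form a ring of six atoms at the transition state.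

The forecaster reasoned that the nitro and trifluoromethyl groups would strip the alkyne of electron density. It also reasoned that the ring would lock the diene in a reactive shape. Both should lower the barrier. Against that, the forecaster argued that a linear alkyne would have to bend. The forecaster reasoned that trading two pi bonds for two sigma bonds should release energy, and that the bridged product would give some of it back.

Ground rules for the numbers: here the level is ωB97M-V/def2-TZVP//B3LYP-D3(BJ)/def2-SVP in the gas phase, energies are told in electronic energy and a barrier is measured from the separated molecules, save where something else is named. The calculation gives a barrier that comes to 7.7 kcal/mol above the separated molecules, in electronic energy at ωB97M-V/def2-TZVP//B3LYP-D3(BJ)/def2-SVP in the gas phase. The blind forecast of 15.0 kcal/mol for the barrier in electronic energy above the separated molecules at ωB97M-V/def2-TZVP//B3LYP-D3(BJ)/def2-SVP in the gas phase came out 7.3 kcal/mol too high.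

Now up the ladder of energy kinds. Zero-point energy brings a barrier that comes to 8.6 kcal/mol above the separated molecules, in electronic energy with zero-point energy at ωB97M-V/def2-TZVP//B3LYP-D3(BJ)/def2-SVP in the gas phase. Enthalpy then shows a barrier that comes to 8.4 kcal/mol above the separated molecules, in enthalpy at ωB97M-V/def2-TZVP//B3LYP-D3(BJ)/def2-SVP in the gas phase. Free energy yields a barrier that comes to 22.3 kcal/mol above the separated molecules, in free energy (harmonic, 1 atm) at ωB97M-V/def2-TZVP//B3LYP-D3(BJ)/def2-SVP in the gas phase.

Reminder on the Grimme treatment: each vibration's entropy is placed between that of a harmonic oscillator and that of a free rotor, the softer the vibration the closer to the rotor, while zero-point energy and enthalpy stay harmonic. That treatment yields a barrier that comes to 23.0 kcal/mol above the separated molecules, in free energy (low modes after Grimme, 1 atm) at ωB97M-V/def2-TZVP//B3LYP-D3(BJ)/def2-SVP in the gas phase.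

The standard state is the remaining rung. Switching it gives a barrier that comes to 20.4 kcal/mol above the separated molecules, in free energy (harmonic, 1 M) at ωB97M-V/def2-TZVP//B3LYP-D3(BJ)/def2-SVP in the gas phase. Its partner on the Grimme side is a barrier that comes to 21.1 kcal/mol above the separated molecules, in free energy (low modes after Grimme, 1 M) at ωB97M-V/def2-TZVP//B3LYP-D3(BJ)/def2-SVP in the gas phase.

Now where the step leads. The path ends with a reaction energy that comes to -68.4 kcal/mol between the minima at the two ends of the path, in electronic energy at ωB97M-V/def2-TZVP//B3LYP-D3(BJ)/def2-SVP in the gas phase. The step also shows a reaction energy that comes to -65.0 kcal/mol between the minima at the two ends of the path, in electronic energy at B3LYP-D3(BJ)/def2-SVP in the gas phase. The full count has a reaction energy that comes to -74.6 kcal/mol between the separate, relaxed molecules of the two sides, in electronic energy at ωB97M-V/def2-TZVP//B3LYP-D3(BJ)/def2-SVP in the gas phase. The blind forecast of -42.0 kcal/mol for the reaction energy in electronic energy between the separate, relaxed molecules of the two sides at ωB97M-V/def2-TZVP//B3LYP-D3(BJ)/def2-SVP in the gas phase came out 32.6 kcal/mol too high.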